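I start at the reactant end of the path, where every bond still stands as drawn in the two partners. Here is the whole step: `[CH2:2]=[N+:6]=[N-:9].CC(C)(C)O/[CH:8]=[CH:1]/C>>CC(C)(C)O[C@H:8]1[N:9]=[N:6][CH2:2][C@@H:1]1C`.

As drawn, from left to right, this step is a 1,3-dipolar cycloaddition of a diazo compound to an alkene.

I take the partners one at a time. The first is `[CH2:2]=[N+:6]=[N-:9]`. C2 is a methylene carbon with two hydrogens. It is double-bonded to N6, and N6 is double-bonded to N9. That makes a chain of three atoms. N6 carries the plus charge and N9 the minus charge.

The second is `CC(C)(C)O/[CH:8]=[CH:1]/C`. C8 and C1 share a double bond, and each of them has one hydrogen. C8 carries the oxygen of the tert-butoxy group. C1 carries a methyl group.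

Now the right-hand side: `CC(C)(C)O[C@H:8]1[N:9]=[N:6][CH2:2][C@@H:1]1C`. I walk round the ring and count: C2, N6, N9, C8, C1. Five atoms. So two bonds form, C2-C1 and N9-C8. The carbon end of the chain goes to the methyl-bearing carbon. The nitrogen end goes to the oxygen-bearing carbon. So C8 ends up bonded to both the oxygen and N9. C2-N6 drops to a single bond. C1-C8 drops to a single bond.

That settles the drawing. Three things remain open: where the transition state lies, how high the barrier is, and how far the forming bonds have changed at the transition state.

I need my conventions in place. Throughout, energies are given in electronic energy at B3LYP-D3(BJ)/def2-SVP in the gas phase and a barrier is counted from the complex of the two partners, unless something else is named. Also, by bond order is meant the Wiberg bond order in the IAO basis.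

Now I walk the path. I keep my eye on the pairs C2-C1 and N9-C8. At 26% of the stretch of the path in which the bonds change, the electronic energy at B3LYP-D3(BJ)/def2-SVP in the gas phase is 21.4 kcal/mol above the complex of the two partners, with C2-C1 at 2.28 Å (bond order 0.26), N9-C8 at 2.44 Å (0.19).

Where does the transition state lie? The transition state lies at 33% of the stretch of the path in which the bonds change.

How high is the barrier at that point? The calculation returns a barrier that comes to 22.1 kcal/mol above the complex of the two partners, in electronic energy at B3LYP-D3(BJ)/def2-SVP in the gas phase. Right beside it I note a barrier that comes to 24.3 kcal/mol above the complex of the two partners, in electronic energy at ωB97M-V/def2-TZVP//B3LYP-D3(BJ)/def2-SVP in the gas phase.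

How far have the two forming bonds changed there? The two forming bonds have made 32% of their change in bond order at the transition state, on average: by that measure (under 40% early, over 60% late) it is early; where it lies on the way, in per cent of the stretch, is another measure.

I commit to the overall shape as well. The path has a single stage.

I go on along the path and look again at C2-C1 and N9-C8. At 100% of the stretch of the path in which the bonds change, the electronic energy at B3LYP-D3(BJ)/def2-SVP in the gas phase is 21.1 kcal/mol below the complex of the two partners, with C2-C1 at 1.54 Å (bond order 0.98), N9-C8 at 1.66 Å (0.84). At 100% of that stretch the path is not yet at its end: the energy there lies 4.7 kcal/mol above the minimum at the product end of the path. For the whole step I write down a reaction energy of -25.8 kcal/mol between the minima at the two ends of the path, in electronic energy at B3LYP-D3(BJ)/def2-SVP in the gas phase. This step's reaction energy is better taken from ωB97M-V/def2-TZVP, which on the same geometries gives -33.9 kcal/mol.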